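What happens when `S=C1CCCC1` meets `O=C(OO)c1ccc(Cl)cc1`, and how high is the climb on the way?

Let us start from the drawing, with the reacting atoms labelled: `C1CCC(=[S:3])C1.Clc1ccc([C:2](=[O:4])[O:9][OH:1])cc1>>C1CCC(=[S:3]=[O:1])C1.Clc1ccc([C:2]([OH:4])=[O:9])cc1`. The step drawn here, read from left to right, is an oxidation of a thiocarbonyl compound at sulfur to a sulfine (a thiocarbonyl oxide) by a peracid. The thiocarbonyl compound is a ring of five carbon atoms. S3 is double bonded to a ring carbon and bears no other group. In the peracid, C2 carries a chlorophenyl ring, a double bond to O4 and a single bond to O9. O9 is joined to O1, and O1 carries H1. Compare the two sides and you can read off the changes: S3-O1 and H1-O4 form, and O1-H1 and O1-O9 break. So two bonds form and two break.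

Here is what a blind forecast made of these structures. The forecaster reasoned that the soft sulfur S3 should attack O1 readily, and it expected a barrier to match. The forecaster judged that the transition state would be central since the forming bond S3-O1 would still be long. It reasoned that S3-O1 would change before O1-O9. The forecaster expected the proton shift to trail both bonds, and it pictured a path in two stages: oxygen transfer, then proton relocation to O4.

Now we can walk along the path. For the numbers ahead, energies are given in electronic energy at B3LYP-D3(BJ)/def2-SVP in the gas phase, unless something else is named, and a barrier is counted from the complex of the two partners. Bond orders are Wiberg bond orders in the IAO basis and charges are IAO charges.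

Where does the transition state lie? The transition state comes at 37% of the stretch of the path in which the bonds change. Now take O1 with its neighbours S3, O9 and H1: 37% into the stretch of the path in which the bonds change, the electronic energy at B3LYP-D3(BJ)/def2-SVP in the gas phase stands at 15.1 kcal/mol above the complex of the two partners; S3-O1 is 2.21 Å long (bond order 0.42), H1-O4 is 1.72 Å long (0.12), O1-H1 is 1.00 Å long (0.74), O1-O9 is 1.79 Å long (0.54). The blind forecast that the transition state would be central does not hold: the four forming and breaking bonds have made 24% of their change in bond order at the transition state, on average: by that measure (under 40% early, over 60% late) it is early; where it lies on the way, in per cent of the stretch, is another measure.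

How high is the climb to it? Here the calculation yields a barrier in electronic energy above the complex of the two partners at ωB97M-V/def2-TZVP//B3LYP-D3(BJ)/def2-SVP in the gas phase that comes to 20.9 kcal/mol. Along the path itself comes a barrier in electronic energy above the complex of the two partners at B3LYP-D3(BJ)/def2-SVP in the gas phase that comes to 15.1 kcal/mol. The blind forecast of 14.0 kcal/mol for the barrier in electronic energy above the complex of the two partners at B3LYP-D3(BJ)/def2-SVP in the gas phase lies 1.1 kcal/mol under the calculated value and counts as a hit.

Do the four bonds change together or one after the other? Along the path O1-H1 lags behind O1-O9. O1-O9 is half changed at 41% of the stretch of the path in which the bonds change, and O1-H1 is half changed at 91% of that stretch. Along the path H1-O4 and O1-H1 change together. For the pair S3-O1 and O1-O9, the blind forecast that S3-O1 would change before O1-O9 along the path stays open: the calculation does not settle it. As for the shape of the path, the forecast that the path would run in two stages does not hold: the path runs in one stage.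

Now follow H1 and its two oxygens, O1 and O4: 99% into the stretch of the path in which the bonds change, the electronic energy at B3LYP-D3(BJ)/def2-SVP in the gas phase stands at 18.3 kcal/mol below the complex of the two partners; S3-O1 is 1.61 Å long (bond order 1.10), H1-O4 is 1.13 Å long (0.61), O1-H1 is 1.48 Å long (0.24), O1-O9 is 2.34 Å long (0.02). At 99% of that stretch the path is not yet at its end: the energy there lies 26.9 kcal/mol above the minimum at the product end of the path. The step has a reaction energy of -45.2 kcal/mol in electronic energy between the minima at the two ends of the path at B3LYP-D3(BJ)/def2-SVP in the gas phase. Oxidised sulfur needs a larger basis than def2-SVP. B3LYP-D3(BJ)/def2-SVP puts this step's reaction energy too high: on the same geometries ωB97M-V/def2-TZVP gives -56.0 kcal/mol.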